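Take first what the drawing settles, before any energy is asked for. The reaction is `C[N:3]=[N+:7]=[N-:8].CCO[C:6]1=[CH:2]CCC1>>CCO[C@:6]12CCC[C@H:2]1[N:8]=[N:7][N:3]2C`. Two bonds form, N3-C6 and N8-C2, and the product holds a new ring of five atoms: N3, N7, N8, C2 and C6. C6 carries the ethoxy group, and C2 carries one hydrogen. N3 carries a methyl group in `CN=[N+]=[N-]`. In `C=CN=[N+]=[N-]` a vinyl group stands in its place. The alkene `CCOC1=CCCC1` is the same in both reactions. The change sits directly on an atom that gains a bond, at one end of the azide chain.

What should a group on that atom do to the barrier? The forecaster reasoned that the barrier would depend mainly on how good an acceptor the azide is. The forecaster reasoned that a methyl group would do nothing to lower the empty orbital of the azide. The forecaster expected a vinyl group to conjugate with the azide chain and to lower that orbital. The forecaster expected part of that conjugation to be lost at the transition state. The forecaster judged that the electronic effect of the vinyl group would still carry the balance. The forecaster expected the vinyl member to have the lower barrier and guessed a size for the gap.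

The setting, unless another is named: electronic energy, ωB97M-V/def2-TZVP//B3LYP-D3(BJ)/def2-SVP, the gas phase, with a barrier measured from the separated molecules. The blind forecast that the vinyl member would have the lower barrier holds: the barrier in electronic energy above the separated molecules at ωB97M-V/def2-TZVP//B3LYP-D3(BJ)/def2-SVP in the gas phase for the methyl member, 20.4 kcal/mol, is higher than that for the vinyl member, 19.1 kcal/mol. As to the size of the gap, the blind forecast of 2.0 kcal/mol for the gap by which the vinyl member would lie below the other, both barriers taken in electronic energy above the separated molecules at ωB97M-V/def2-TZVP//B3LYP-D3(BJ)/def2-SVP in the gas phase, came out 0.7 kcal/mol too large, which counts as a hit. Computed from one member to the other, the barrier in electronic energy above the separated molecules at ωB97M-V/def2-TZVP//B3LYP-D3(BJ)/def2-SVP in the gas phase of the vinyl member lies 1.3 kcal/mol below that of the methyl member.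

A gap in barriers still leaves the structures open: what do the two saddle points look like? By bond order is meant the Wiberg bond order in the IAO basis, at B3LYP-D3(BJ)/def2-SVP. The vinyl group stands on N3. The bond to ask about next is N3-C6. How long is it in each member? N3-C6 at the transition state of the vinyl member, 2.33 Å, is longer than that bond at the transition state of the methyl member, 2.29 Å.

Then comes N8-C2, the bond at the terminal nitrogen of the azide chain. Which of the two new bonds has come further within each member? N3-C6 at the transition state of the methyl member, 2.29 Å, is longer than N8-C2, 2.07 Å, and at the transition state of the methyl member, N8-C2 is further along than N3-C6. N8-C2 at the transition state of the vinyl member, 2.07 Å, is shorter than N3-C6, 2.33 Å, and N8-C2 is further along than N3-C6 at the transition state of the vinyl member.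

What about the remaining measures at the saddle point? The two members are about the same in the N8-C2 distance, the share of its change in bond order that N3-C6 has made and the share of its change in bond order that N8-C2 has made, all at the transition state. And where on the path does the saddle point sit? The transition state is early in both members.

Where does each step end, once both new bonds are made? The reaction energy in electronic energy between the separate, relaxed molecules of the two sides at ωB97M-V/def2-TZVP//B3LYP-D3(BJ)/def2-SVP in the gas phase for the vinyl member, -36.8 kcal/mol, is lower than that for the methyl member, -34.7 kcal/mol.

One check remains on the barriers themselves: how do they stand at the other level named above? The barrier in electronic energy above the separated molecules at B3LYP-D3(BJ)/def2-SVP in the gas phase for the methyl member, 12.9 kcal/mol, is higher than that for the vinyl member, 11.2 kcal/mol.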